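I start with what has to be made and broken in `COC(=O)O[c:3]1nc[cH:1][n:7][n:2]1.Fc1ccccc1[C:9]#[CH:5]>>COC(=O)O[c:3]1nc[cH:1][cH:5][c:9]1-c1ccccc1F.[N:7]#[N:2]`: C3-C9 and C1-C5 form, C3-N2 and N7-C1 break. The step drawn here, read from left to right, is a Diels-Alder reaction of a triazine or pyridazine with an alkyne in which dinitrogen leaves in the same kinetic step. From the saddle point the path followed at this level leads down to the aromatic ring and dinitrogen and passes the bicyclic adduct's geometry without stopping at a minimum. I fix the names now: partner A is `COC(=O)O[c:3]1nc[cH:1][n:7][n:2]1`, which bears C1, N2, C3 and N7, and partner B is `[CH:5]#[C:9]c1ccccc1F`, which bears C5 and C9.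

I read the structures next. The ring of partner A has six atoms. N2 and N7 are neighbours in it. Once C3-N2 and N7-C1 are gone, those two nitrogens leave as dinitrogen. C3 carries the oxygen of the carbonate group, and C1 carries one hydrogen. In partner B, C9 carries the fluorophenyl ring and C5 carries one hydrogen. The new ring takes in C3, C9, C5 and C1.

That leaves me with open questions. Do the two new bonds grow at one pace? Do the bonds that break start to go while the new ones are still forming? Where between the two ends does the saddle point lie? Which partner gives electrons?

I go to the saddle point, which has a single imaginary frequency of 510i cm-1. Its geometry has 2.45 Å for C3-C9 and 1.96 Å for C1-C5 and 1.37 Å for C3-N2 and 1.39 Å for N7-C1 at the transition state. For comparison, the starting structure has C3-N2 measuring 1.33 Å at the reactant end of the path and N7-C1 measuring 1.33 Å.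

Next I turn to bond orders: charges are IAO charges and bond orders are Wiberg bond orders in the IAO basis, at B3LYP-D3(BJ)/def2-SVP. The bond order of C1-C5 at the transition state, 0.47, is larger than that of C3-C9, 0.21. Which new bond has come further? C1-C5 is further along than C3-C9 at the transition state. In numbers, C1-C5 has made 33% of its change in bond order at the transition state, and C3-C9 has made 16% of its change in bond order.

And the two bonds that break? C3-N2 has made 12% of its change in bond order, and N7-C1 has made 19% of its change in bond order. Along the path N7-C1 and C3-N2 change together. How do the two pairs relate along the path? Along the path C1-C5 changes before C3-N2, and along the path N7-C1 lags behind C3-C9.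

Where does that place the saddle point? The four forming and breaking bonds have made 20% of their change in bond order on average at the transition state, and the transition state is early. The path runs in two stages through a single transition state, with no minimum between them.

Now the electrons. Partner B has given up 0.06 e of charge at the transition state, and partner A has taken up 0.06 e of charge at the transition state.

I am ready for the height. Unless something else is named, an energy here is a free energy (low modes after Grimme, 1 M) at ωB97M-V/def2-TZVP on geometries from B3LYP-D3(BJ)/def2-SVP in the gas phase and a barrier is counted from the complex of the two partners. The climb comes out as a barrier that comes to 31.3 kcal/mol in free energy (low modes after Grimme, 1 M) above the complex of the two partners at ωB97M-V/def2-TZVP//B3LYP-D3(BJ)/def2-SVP in the gas phase.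

What does bending each partner cost in electronic energy? The electronic distortion energy of partner B at B3LYP-D3(BJ)/def2-SVP in the gas phase, 12.8 kcal/mol, is smaller than that of partner A, 24.2 kcal/mol. The 24.2 kcal/mol of electronic energy to distort partner A, the 12.8 kcal/mol of electronic energy to distort partner B and the electronic interaction energy of -20.1 kcal/mol between them add up to the barrier of 16.9 kcal/mol in electronic energy above the separated molecules at B3LYP-D3(BJ)/def2-SVP in the gas phase.

Where does the step end? The calculation puts the end of it at a reaction energy of -97.8 kcal/mol in free energy (low modes after Grimme, 1 M) between the minima at the two ends of the path at ωB97M-V/def2-TZVP//B3LYP-D3(BJ)/def2-SVP in the gas phase.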